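The structures as drawn put a para-acetylphenyl group and two oxygens on the sulfur, with a propargyl chain on one of those oxygens: `CC(=O)c1ccc([S@@:2](=O)[O:6][CH2:7][C:4]#[CH:5])cc1>>CC(=O)c1ccc([S@:2](=O)([CH:5]=[C:4]=[CH2:7])=[O:6])cc1`. As drawn, from left to right, this step is a [2,3] rearrangement of a propargyl sulfinate to an allenyl sulfone. In the reactant S2 carries three groups: the aryl ring, an unlabelled oxygen joined by a double bond, and O6 joined by a single bond. The aryl ring is a six-membered carbon ring with the acetyl group para to the sulfur. O6 is bonded to C7, a methylene carbon. C7 is bonded to C4, and C4 is joined by a triple bond to C5, the alkyne end, which carries one hydrogen. In the product both oxygens on S2 are doubly bonded, and its fourth partner is C5. The chain there is an allene of C5, C4 and C7, with one hydrogen on C5, two on C7 and none on C4. C5-S2 forms, and this bond joins the sulfur to the alkyne end of the chain. C7-O6 breaks, which leaves O6 bonded to S2 alone. O6-S2 rises to a double bond. C4-C7 rises to a double bond. C5-C4 drops from a triple to a double bond. At the saddle point the reacting atoms S2, O6, C7, C4 and C5 form a ring of five atoms. A solvent model enters by single points alone, on the geometries optimised in the gas phase; all barriers rest on electronic energies from B3LYP-D3(BJ)/def2-SVP; every barrier is taken from the reactant at its lowest located minimum. This step's barrier is 32.5 kcal/mol in the gas phase and 31.6 kcal/mol in a conductor-like polarizable continuum model of toluene, a shift of -0.9 kcal/mol with the change of medium. Taking the 79 counted steps of the class together, a median shift of -1.0 kcal/mol is found, and a span of -1.6 kcal/mol to -0.7 kcal/mol for eight of ten; this step, itself counted, lies within that span. Where a further step of this class comes in, the class's rule gives that step's barrier in the conductor-like model of toluene as the one in the gas phase less 1.0 kcal/mol; the margin that goes with the estimate is 0.6 kcal/mol, the farthest that the span runs from its median; the margin tells how well the one medium's barrier can stand in for the other's, nothing on the continuum model's accuracy; with 0.6 kcal/mol of margin on 1.0 kcal/mol, eight cases of ten share the sign of the shift, while its size runs from -1.6 kcal/mol to -0.7 kcal/mol. This step's barrier by the rule is 32.5 kcal/mol less 1.0 kcal/mol, which is 31.5 kcal/mol; in the conductor-like model of toluene the calculation finds 31.6 kcal/mol, and that leaves 0.1 kcal/mol, inside the margin; with nothing taken off the gap would be 0.9 kcal/mol.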